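The bonds to be made and broken in this step are read from the labelled atoms of the reaction as drawn: `C=CC[N+:8](=[CH2:4])[O-:2].CS[C:7]#[C:5]C>>C=CC[N:8]1[CH2:4][C:5](C)=[C:7](SC)[O:2]1`. As drawn, from left to right, this step is a 1,3-dipolar cycloaddition of a nitrone to an alkyne.

Two bonds have to be made, C4-C5 and O2-C7, and no bond between labelled atoms is lost outright. In the nitrone, N8 carries the formal positive charge and is bonded to three groups: the methylene carbon C4 through a double bond, O2 through a single bond, and an allyl group. O2 carries the formal negative charge. The carbon-carbon double bond of the allyl group lies outside the labelled atoms and stands unchanged on both sides of the arrow. In the alkyne, C5 and C7 are joined by the triple bond; C5 bears a methyl group and C7 a methylsulfanyl group, attached through sulfur. The two ends of the triple bond therefore differ, and the labels fix the pairing: the methylene carbon C4 meets the methyl-bearing C5, and O2 meets the sulfur-bearing C7. C4-N8 drops to a single bond. C5-C7, drawn triple in the alkyne, is drawn double in the product. N8-O2 is drawn single on both sides of the arrow. New in the product is a five-membered ring of O2, N8, C4, C5 and C7, with the carbon-carbon double bond inside it; N8 and O2 carry no formal charge there, and C4 is a ring methylene between N8 and C5.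

The geometries come from B3LYP-D3(BJ)/def2-SVP; the barriers, electronic energies in the gas phase, count from the separated molecules. From B3LYP-D3(BJ)/def2-SVP to B3LYP-D3(BJ)/def2-TZVP this step's barrier goes from 7.5 kcal/mol to 12.5 kcal/mol: by +5.0 kcal/mol. The class's own record, 194 steps computed alike: a median move of +4.6 kcal/mol, eight of ten from +3.8 kcal/mol to +5.4 kcal/mol: this step lies inside that span. In eight of ten or more of these steps the class's median, added to the barrier at B3LYP-D3(BJ)/def2-SVP, gave the barrier at B3LYP-D3(BJ)/def2-TZVP to within 0.8 kcal/mol: on a next step of the class computed alike allow for that much. For this step the sum is 12.1 kcal/mol and the barrier at B3LYP-D3(BJ)/def2-TZVP 12.5 kcal/mol: 0.4 kcal/mol apart, within the allowance.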